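`COC(OC)[C:6](=[CH2:1])[O:5][B:8](C)C.[CH2:2]=[O:7]>>COC(OC)[C:6]([CH2:1][CH2:2][O:7][B:8](C)C)=[O:5]`

`C[B:8](C)[O:5][C:6](c1ccccc1)=[CH2:1].[CH2:2]=[O:7]>>C[B:8](C)[O:7][CH2:2][CH2:1][C:6](c1ccccc1)=[O:5]`

Taken from left to right as drawn, each of the two reactions is an aldol addition of a boron enolate to an aldehyde over a ring of six in which boron passes from the enolate's oxygen to the aldehyde's.

Both reactions have two molecules on the left-hand side and one on the right-hand side. On the left-hand side stand the boron enolate, with a double bond between C1 and C6, O5 on C6, and B8 with its two methyl groups on O5, and the aldehyde, with a double bond between C2 and O7. The right-hand side is an open chain: O7 carries B8 and is joined to C2, C2 is joined to C1, C1 to C6, and C6 carries O5 as a ketone oxygen. The right-hand side has two bonds that the left-hand side lacks, C1-C2 and B8-O7, and O5-B8 is gone. C1-C6 drops to a single bond, O7-C2 drops to a single bond, and C6-O5 rises to a double bond. The one group that is changed is the one on C6: the dimethoxymethyl member carries there a carbon with one hydrogen and two methoxy groups, the phenyl member a phenyl ring bound through one ring carbon. On both sides of each reaction this group stands directly on C6, an atom whose bonds change.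

Structures are not part of the comparison: reactants and products are the gas-phase ones in both media; one definition serves both members: right-hand side less left-hand side, taken between the separate, relaxed molecules of the two sides; the four reaction energies are electronic energies, computed at B3LYP-D3(BJ)/def2-SVP; reaction energies are ranked with their signs, the more negative being the lower, and not ranked at 1.0 kcal/mol or less apart.

The dimethoxymethyl member has a reaction energy of -35.3 kcal/mol in the gas phase, the phenyl member one of -37.1 kcal/mol; the phenyl member's reaction energy is the lower of the two, by 1.8 kcal/mol.

In a conductor-like polarizable continuum model of toluene the dimethoxymethyl member shows a reaction energy of -34.6 kcal/mol, the phenyl member one of -36.7 kcal/mol, so that the phenyl member lies 2.1 kcal/mol lower.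

Subtracting the dimethoxymethyl member's reaction energy from the phenyl member's gives the energy of a formal exchange: the phenyl member's reaction forwards, the dimethoxymethyl member's backwards.

On going from the gas phase to the conductor-like model of toluene the reaction energy of the dimethoxymethyl member shifts by +0.7 kcal/mol, the one of the phenyl member by +0.4 kcal/mol: the difference goes from -1.8 kcal/mol to -2.1 kcal/mol, a change of 0.3 kcal/mol.

Within the class (43 counted pairs from 38 reactions), by size, reaction energies shift by 0.5 kcal/mol in the median and differences change by 0.2 kcal/mol; eight in ten differences change by no more than 0.6 kcal/mol; ranking is possible in the gas phase for 29 pairs: in the conductor-like model of toluene the ranking comes out the same in 27, opposite in none, too close to call in 2; this pair was itself counted for the class.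

For a pair of the class that was not counted, take the difference in the conductor-like model of toluene to be its value in the gas phase: within 0.6 kcal/mol of that value eight times out of ten; the lower member stays the lower in 27 of 29 pairs that can be ranked; single reaction energies are shifted at least twice as much, 0.5 kcal/mol against 0.2 kcal/mol in the median; the accuracy of the continuum model is not what these counts test.

Carried over unchanged, this pair's difference would be off by 0.3 kcal/mol, within the 0.6 kcal/mol allowed; and the phenyl member keeps the lower reaction energy from the gas phase to the conductor-like model of toluene.

How often such an estimate holds was counted on some computed cases of the class; for further cases it may hold less often.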